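`c1ccc(cc1)CN1CCC(CC1)[N:4](Cc1cc(=O)c2c(OC)cc(cc2o1)OC)CCC[CH2:1][Br:6]`

N4-C1 and C1-Br6 are the two bonds at issue in `c1ccc(cc1)CN1CCC(CC1)[N:4](Cc1cc(=O)c2c(OC)cc(cc2o1)OC)CCC[CH2:1][Br:6]>>o1c(cc(c2c1cc(OC)cc2OC)=O)C[N+:4]1(C2CCN(Cc3ccccc3)CC2)CCC[CH2:1]1.[Br-:6]`. N4-C1 forms and C1-Br6 breaks. The reaction is a cyclisation in which an amine expels bromide from its own chain.

What has to be known about the neighbours of these atoms? In the reactant, N4 carries three carbon groups: a methylene on the oxygen-containing bicyclic ring system, a carbon of the piperidine ring that bears the benzyl group, and the chain that runs through three methylene groups to C1. C1 is a methylene end and bears Br6. The product as drawn holds a new five-membered ring, and the bromide ion stands apart from it. In that product, N4 carries a formal positive charge and has bonds to four carbons.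

The drawing gives neither the geometry of the transition state nor its energy; both have to come from calculation. Two reference lengths are needed for a start. The computation returns C1-Br6 at 1.95 Å at the path's start, and N4-C1 at 1.52 Å at the product end.

Now the saddle point itself: how far apart are N4 and C1, and how far is Br6 from C1? The optimised structure has 2.00 Å for N4-C1 and 2.55 Å for C1-Br6 at the transition state.

How much bonding do these distances carry? For that question, Wiberg bond orders were taken from GFN2-xTB. This structure carries a bond order of 0.36 for N4-C1 at the saddle point and a bond order of 0.52 for C1-Br6.

What remains open is the energy. Both energies and geometries were taken from OrbMol v2 (a neural network potential). For every energy here, barriers start from the reactant-side minimum, as gas-phase electronic energy, except where stated. The calculation puts this ring closure at a barrier of 27.3 kcal/mol. The barrier is that of a single initial conformer.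

And where does the step finish? The two sides differ by an 11.2 kcal/mol reaction energy, between the path's two minima, the products lying together as an ion pair. The potential imitates ωB97M-V/def2-TZVPD. The uphill reaction energy belongs to the gas phase. A polar solvent stabilises the ammonium and bromide ions, and there such a ring closure runs downhill.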